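Groups first, on the drawing `N/N=[C:5](\O)[CH:8](N)[C-:3]=[NH2+:7]>>N/N=[C:5](O)/[C:3]([NH2:7])=[CH:8]\N`: C8 carries an amino group and one hydrogen, C5 beside it carries a hydroxyl group and a double bond to a nitrogen that bears an amino group, and C3, the other neighbour of C8, has a double bond to N7. What changes in this step is this: a carbon-carbon bond forms, a carbon-carbon bond breaks, a carbon-carbon single bond becomes a double bond and a carbon-nitrogen double bond becomes a single bond; the class of this step holds steps that start from one molecule, taken from a public data set and computed anew, that share one pattern of such changes with it. For the class it counts which bonds change and which of them share an atom, nothing else in the molecule; no member has more than 9 non-hydrogen atoms. The reactant is one open-chain molecule whose three carbons run C5, C8, C3, with C8 in the middle. C3 bears the formal negative charge and carries no hydrogen; N7 bears the formal positive charge and two hydrogens. In this step C5-C3 forms and C5-C8 breaks, C3-N7 drops to a single bond, and C3-C8 rises to a double bond. At the saddle point C3, C5 and C8 are the three labelled atoms in a ring, and N7 lies outside it. In the neutral product, N7 is an amino group on C3, C3 also bears C5, and C8 is left with its amino group, its hydrogen and C3 as neighbours. The two barriers told here count from the minimum at the reactant end of the path; in this class one molecule passes through the saddle point; all at B3LYP-D3(BJ)/def2-SVP in the gas phase, the geometries and harmonic frequencies too. Vibrations keep half a quantum each even at absolute zero: the zero-point energy; its change on the way to the saddle point goes into the barrier. With zero-point energy the barrier of this step reads 29.4 kcal/mol, in electronic energy 31.5 kcal/mol: they differ by the correction, -2.1 kcal/mol. 114 steps of the class are counted: their median correction is -1.7 kcal/mol, and four of five run from -2.2 kcal/mol to -1.3 kcal/mol; this step's correction lies inside that range. The rule to carry over: electronic barrier less 1.7 kcal/mol gives the barrier with zero-point energy, within 0.5 kcal/mol for at least four in five counted steps. On this step the rule predicts 29.8 kcal/mol, the calculation finds 29.4 kcal/mol, 0.4 kcal/mol away, inside the margin.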